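Your question was what this step does, and the answer begins with the groups next to the metal: `CCCCCCOc1ccc2c(c1)CC[C@H](CN(C)C)[C:5]2=[O:3].[RuH:4]<-1<-2<-3<-4<-5<-6(<-[c]7([cH]6[c]2(C)[cH]3[c]5(C)[cH]47)C)[N](CC[NH2:6]1)S(=O)(=O)c1ccc(cc1)C>>CCCCCCOc1ccc2c(c1)CC[C@H](CN(C)C)[C@@H:5]2[OH:3].[Ru:4]<-1<-2<-3<-4<-56([N](S(=O)(c7ccc(C)cc7)=O)CC[NH:6]6)<-[c]6(C)[cH]1[c]5([cH]2[c]4(C)[cH]63)C`

The ligands of Ru4 at the start include mesitylene and a tosylated ethylenediamine. Arrows in the drawing mark atoms through which ligands lend electrons to the metal, and neighbouring carbons with arrows are held side-on as one unit. Besides the ring ligand, Ru4 is bonded to the hydride H4 and to both nitrogens of the diamine, and one of these, N6, carries H6. Both geometries and energies stem from OrbMol v2, which is a neural network potential. Now look at the other molecule in the drawing. It is a ketone, with C5 double-bonded to O3 inside a ring fused to a benzene ring, and that benzene ring carries a hexyloxy group. The ring holding C5 also bears a dimethylaminomethyl group, on a carbon that is already a stereocentre.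

Which atoms move? In the drawing C5-H4 and O3-H6 form, and Ru4-H4 and N6-H6 break. As drawn, the step is a transfer of two hydrogens, one from ruthenium and one from nitrogen, to a carbonyl group. The end of the drawing holds the alcohol, where C5 has become a second stereocentre, drawn in one configuration, and the ruthenium complex keeps its ring ligand and its diamine.

The drawing leaves some matters open. Do the two molecules stand apart, or do they meet as a pair? At the start and at the end the two molecules lie together as a single complex. How does the ketone sit against the metal complex? In the arrangement computed, the aromatic ring on C5 faces the ring ligand of Ru4. Do the two hydrogens travel in one passage, or does the hydride go first? The path runs through to the alcohol, and it is less sure that no ion pair, with the hydride alone moved, lies on the way behind a saddle point of its own.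

Now for the shape along the path. No bond lengths are given for the start and the end, as too few were checked. At the transition state the hydride lies nearer to carbon than to the metal but still bridges both, and the proton is on the move. Take H4 first. C5-H4 comes to 1.21 Å in the transition state, and at the saddle point Ru4-H4 reads 1.88 Å. Then take H6. O3-H6 is 1.28 Å in the transition structure, while N6-H6 is 1.21 Å at the saddle point. At the saddle point the angle Ru4-H4-C5 comes to 152°, and the angle N6-H6-O3 is 165° in the transition structure. The remaining frame around these two hydrogens completes the picture. At the transition state O3-C5 measures 1.33 Å, and at the transition state Ru4-N6 is 2.09 Å.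

What does the passage cost? OrbMol v2 aims to copy ωB97M-V/def2-TZVPD; a small network trained at that level on like steps corrected the electronic energies. Zero-point energy is missing from the electronic energies, and a hydrogen moves in this step. The zero is the first minimum, with gas-phase electronic energy. On that scale this step has a 16.2 kcal/mol barrier. The barrier starts from a single arrangement and conformer of the partners, and a lower one may exist. Where does the path finish? The end lies 8.7 kcal/mol above the start, and from there the alcohol complex has a barrier of 7.5 kcal/mol for the way back. This is a single step of the cycle, from a complex treated as formed.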